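`C[C:8]1=[CH:2][CH:3]=[CH:5]C1.N#C[C:9]#[C:4]C#N>>C[C@@:8]12C[C@@H:5]([CH:3]=[CH:2]1)[C:4](C#N)=[C:9]2C#N`

`CO[C:8]1=[CH:2][CH:3]=[CH:5]C1.N#C[C:9]#[C:4]C#N>>CO[C@:8]12C[C@H:5]([CH:3]=[CH:2]1)[C:4](C#N)=[C:9]2C#N`

Taken from left to right as drawn, each of the two reactions is a Diels-Alder reaction with an alkyne as the dienophile.

The single change between the two structures is the group on C8: the methyl member carries a methyl group there, and the methoxy member carries a methoxy group, joined through its oxygen. On the left-hand side of each reaction stand two molecules. One is a five-membered carbon ring with double bonds C8-C2 and C3-C5, in which a methylene carbon links C5 back to C8. The other is an alkyne with the triple bond C9-C4 and a cyano group on each of those two atoms. On the right-hand side stands a single molecule with two rings: a six-membered ring through C8, C2, C3, C5, C4 and C9, bridged across C8 and C5 by the methylene carbon. Two bonds are new on the right, C8-C9 and C5-C4. C8-C2 and C3-C5 drop to single bonds, and C2-C3 rises to a double bond. C9-C4 is a triple bond on the left and a double bond on the right. On each side the changed group stands directly on an atom whose bonds change, while C5, at the other new bond, carries a hydrogen.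

Reactants and products keep the structures optimised at B3LYP-D3(BJ)/def2-SVP, at whichever level their energy is computed; only the level changes; the reaction energies stay electronic and in the gas phase; reaction energies are ranked with their signs, the more negative being the lower, and not ranked at 1.0 kcal/mol or less apart; one definition serves both members: right-hand side less left-hand side, taken between the separate, relaxed molecules of the two sides.

At B3LYP-D3(BJ)/def2-SVP, -40.1 kcal/mol is computed as the reaction energy of the methyl member, -36.0 kcal/mol as that of the methoxy member: the methyl member is lower in reaction energy by 4.1 kcal/mol.

At ωB97M-V/def2-TZVP the methyl member shows a reaction energy of -45.6 kcal/mol, the methoxy member one of -41.7 kcal/mol; the difference comes to 3.9 kcal/mol, and the lower value belongs to the methyl member.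

Subtracting the methyl member's reaction energy from the methoxy member's gives the energy of a formal exchange: the methoxy member's reaction forwards, the methyl member's backwards.

The shifts from B3LYP-D3(BJ)/def2-SVP to ωB97M-V/def2-TZVP are -5.5 kcal/mol (the methyl member) and -5.7 kcal/mol (the methoxy member); the difference between the two changes by 0.2 kcal/mol, from +4.1 kcal/mol to +3.9 kcal/mol.

The count for this class covers 112 pairs built from 157 reactions: one reaction energy shifts by 2.5 kcal/mol and a pair's difference by 0.5 kcal/mol (median sizes); in eight pairs out of ten the difference changes by 1.4 kcal/mol at most; a lower member is named at B3LYP-D3(BJ)/def2-SVP in 92 pairs; at ωB97M-V/def2-TZVP that member stays lower in 81, gives way in none, and the call is too close in 11; the pairs counted for the class include this pair.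

In the case of one more pair from this class, take the difference as it stands at B3LYP-D3(BJ)/def2-SVP and use that value at ωB97M-V/def2-TZVP: eight pairs out of ten stay within 1.4 kcal/mol; the lower member stays the lower in 81 of 92 pairs that can be ranked; single reaction energies are shifted at least twice as much, 2.5 kcal/mol against 0.5 kcal/mol in the median; what is measured is the change of level, not the error of either level.

Carried over unchanged, this pair's difference would be off by 0.2 kcal/mol, within the 1.4 kcal/mol allowed; the ranking is the same both times: the methyl member lies lower at B3LYP-D3(BJ)/def2-SVP and at ωB97M-V/def2-TZVP.

How often such an estimate holds was counted on some computed cases of the class; for further cases it may hold less often.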